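A forecaster looking at the structures would ask at once what a peracid should do to an alkene with a nitro group on one carbon. The step as drawn runs `C[C:5](C)=[CH:7][N+](=O)[O-].Clc1ccc([C:1](=[O:9])[O:3][OH:6])cc1>>C[C:5]1(C)[C@H:7]([N+](=O)[O-])[O:6]1.Clc1ccc([C:1]([OH:9])=[O:3])cc1`. The step drawn here, read from left to right, is an epoxidation of an alkene by a peracid (the Prilezhaev reaction). Partner A is `C[C:5](C)=[CH:7][N+](=O)[O-]`, which bears C5 and C7, and partner B is `[O:9]=[C:1]([O:3][OH:6])c1ccc(Cl)cc1`, which bears C1, O3, O6, O9 and H6.

Start with what the drawing alone can tell. C5 bears two methyl groups and C7 bears the nitro group. O6 is the outer oxygen of the peroxide link, bonded to O3 and H6, and O3 sits on the carbonyl carbon C1, which also carries O9. Three bonds form, C5-O6, C7-O6 and H6-O9, and two break, O6-H6 and O6-O3. The drawing leaves three things open: how long the changing bonds are at the saddle point, what that point looks like, and how high it lies.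

The forecaster reasoned that the two methyl groups on C5 would push electron density into the alkene, while the nitro group on C7 would drain it. The forecaster reasoned that an electrophilic oxygen should pay a higher price on so drained an alkene. The forecaster expected the para chlorine on the ring to make up part of that price. The forecaster judged that the barrier would stand clearly above that of a simple alkene but would stay short of prohibitive. The forecaster expected C5-O6 to stay long at the transition state, since C5 should be the more positively polarized carbon. The forecaster reasoned that the proton transfer should trail the oxygen transfer, so O6-H6 would be only partly stretched. The forecaster concluded that the transition state would be central.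

Begin with the distances. How close has O6 come to C5? The optimised structure has C5-O6 measuring 2.02 Å at the transition state. The forecast of 2.10 Å for C5-O6 is 0.08 Å longer than the calculated value and counts as a hit.

How far has the proton moved off O6? The calculation sets O6-H6 measuring 0.99 Å at the reactant end of the path beside O6-H6 measuring 1.03 Å at the transition state. The forecast of 1.10 Å for O6-H6 is 0.07 Å longer than the calculated value and counts as a hit.

And the peroxide link, how wide has it opened? Here O6-O3 measuring 1.43 Å at the reactant end of the path stands against O6-O3 measuring 1.85 Å at the transition state.

Distances alone leave open how much of each bond has changed, and that needs a second measure. For that measure, charges are IAO charges and bond orders are Wiberg bond orders in the IAO basis, at B3LYP-D3(BJ)/def2-SVP. C5-O6 has made 35% of its change in bond order at the transition state, and C7-O6 has made 36% of its change in bond order. O6-O3 has made 49% of its change in bond order, and O6-H6 has made 15% of its change in bond order. H6-O9 has made 25% of its change in bond order. Over all five, the several forming and breaking bonds have made 32% of their change in bond order on average. The blind forecast that the transition state would be central does not hold: the saddle point is early.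

Does the path break into stages? Along the path the bonds change in one stage. Within that stage, what is the sequence of the bonds on O6 and H6? Along the path O6-H6 lags behind O6-O3, and along the path H6-O9 and O6-H6 change together.

Which way has charge moved between the partners? Partner A has given up 0.31 e of charge at the transition state, and partner B has taken up 0.31 e of charge at the transition state. On O3 the calculation sets a charge of -0.19 e on O3 at the reactant end of the path beside a charge of -0.35 e on O3 at the transition state.

That leaves the energies, and they need a stated convention. Accordingly, here the level is M06-2X/def2-TZVP//B3LYP-D3(BJ)/def2-SVP in the gas phase, energies are told in electronic energy and a barrier is measured from the complex of the two partners, save where something else is named. What separates the two ends of the path? The calculation has a -57.2 kcal/mol reaction energy at M06-2X/def2-TZVP//B3LYP-D3(BJ)/def2-SVP in the gas phase, in electronic energy, between the minima at the two ends of the path.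

What does it cost to bring the partners into the shape of the saddle point? The electronic distortion energy of partner A at B3LYP-D3(BJ)/def2-SVP in the gas phase, 2.1 kcal/mol, is smaller than that of partner B, 29.8 kcal/mol. Against that cost stands an electronic interaction energy of -17.2 kcal/mol between the two distorted partners at the transition state at B3LYP-D3(BJ)/def2-SVP in the gas phase. The 2.1 kcal/mol of electronic energy to distort partner A, the 29.8 kcal/mol of electronic energy to distort partner B and the electronic interaction energy of -17.2 kcal/mol between them add up to the barrier of 14.7 kcal/mol in electronic energy above the separated molecules at B3LYP-D3(BJ)/def2-SVP in the gas phase.

How high, then, is the saddle point above the complex? The answer is a 37.2 kcal/mol barrier at M06-2X/def2-TZVP//B3LYP-D3(BJ)/def2-SVP in the gas phase, in electronic energy, above the complex of the two partners. The blind forecast of 20.0 kcal/mol for the barrier in electronic energy above the complex of the two partners at M06-2X/def2-TZVP//B3LYP-D3(BJ)/def2-SVP in the gas phase lies 17.2 kcal/mol under the calculated value. M06-2X/def2-TZVP puts the barriers of this class too high, and here B3LYP-D3(BJ)/def2-SVP happens to be the better guide: in the gas phase it gives this step an electronic barrier of 25.6 kcal/mol above the complex of the two partners.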